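Bonds first, with the whole step in view: `[Rh+2:1]<-1<-2<-3<-4([O:3]C(=[O:4])C(C)(C)C)(<-[n:6]5c(C([NH:5]CC6CCCCC6)=O)c(c(O)nc5-c5[cH:7]cccc5)O)<-[c]5([c]4(C)[c]1([c]3(C)[c-]25C)C)C>>[Rh+2:1]<-1<-2<-3<-4<-5([c:7]6ccccc6-c6[n:6]5c(C(=O)[NH:5]CC5CCCCC5)c(O)c(O)n6)(<-[O:3]=C([OH:4])C(C)(C)C)<-[c]5(C)[c-]1([c]2(C)[c]3(C)[c]45C)C` By the drawing, Rh1-C7 and H7-O4 form, and C7-H7 breaks. What happens here is a carbon-hydrogen cleavage at rhodium in which a bound carboxylate takes the hydrogen. C7 belongs to a phenyl ring, one carbon along from the bond that joins this ring to the heterocycle, and H7 is the hydrogen it carries. The source of both energies and geometries is a neural network potential, OrbMol v2.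

What sits on the metal? The ligands on Rh1 at the start include pentamethylcyclopentadienyl and pivalate. In the drawing the pivalate holds on through O3 alone, and O4 is its free carbonyl oxygen, the atom waiting for H7. Opening the carboxylate chelate comes before this step and is not in the barrier. The third donor is N6, a nitrogen of a six-membered ring that has two nitrogens and two hydroxyl groups. One carbon beside N6 carries the phenyl ring, and the other carries an amide, whose nitrogen bears a cyclohexylmethyl group and H5. The complex carries a single positive charge in all, and the counterion was left out.

The drawing leaves several questions open. Does C7 already touch the metal? At the start C7 is within reach of Rh1, a contact that is not drawn. How does it arrive? Rh1-C7 goes from 2.62 Å through 2.21 Å at the transition state to 2.02 Å. Where is H7 on its way across? Before the step C7-H7 is 1.08 Å, at the saddle point 1.32 Å. H7-O4 is 1.32 Å in the transition state and 0.99 Å after the step. How straight is that path? The angle C7-H7-O4 measures 163° in the transition state. Does O3 stay on the metal throughout? Rh1-O3 is 2.08 Å before the step, 2.14 Å at the saddle and 2.21 Å after the step. What angle do the giving and the receiving sides make at rhodium? The angle O3-Rh1-C7 measures 99° at the saddle.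

After the step, Rh1, C7, the neighbouring phenyl carbon, the heterocycle carbon and N6 make up a five-membered ring, and pivalic acid sits on the metal through O3 with the former H7 on O4. What is the bite of that new ring? At the transition state the angle N6-Rh1-C7 is 78°, after the step 79°. Does the amide stay in touch with O3? H5···O3 goes from 1.9 Å before the step to 1.9 Å at the saddle point and to 2.1 Å after the step.

Now the energies. OrbMol v2 was fitted to ωB97M-V/def2-TZVPD; a small network trained at this level on similar steps corrected the electronic energies. Zero-point energy is missing from the electronic energies, while a hydrogen moves in this step. The scale is gas-phase electronic energy, from the starting minimum. The step has to climb a barrier of 14.7 kcal/mol. The barrier comes from a single starting conformer. The end lies at 0.2 kcal/mol against the start, which counts as level.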